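Student: When `C=[N+]([O-])C1CC1` meets `C#Cc1ncco1`, which end of the alkyne bonds to which end of the other molecule, and how high are the barriers?

Tutor: Let us begin with the drawing and take it slowly. In `C1CC1[N+:6](=[CH2:3])[O-:7]` the cyclopropyl group sits on N6, and N6 also carries O7 and C3, a bare methylene end. In `c1coc([C:5]#[CH:4])n1` the oxazole ring sits on C5, while C4, at the other end of the triple bond, bears one hydrogen. So the two reacting ends of the first molecule can meet the two ends of the alkyne in two ways, and each way closes a five-membered ring.

The first way is `C1CC1[N+:6](=[CH2:3])[O-:7].c1coc([C:5]#[CH:4])n1>>c1coc([C:5]2=[CH:4][O:7][N:6](C3CC3)[CH2:3]2)n1`: C3-C5 and O7-C4 form, and this is the substituted carbon at carbon path. The second way is `C1CC1[N+:6](=[CH2:3])[O-:7].c1coc([C:5]#[CH:4])n1>>c1coc([C:5]2=[CH:4][CH2:3][N:6](C3CC3)[O:7]2)n1`: C3-C4 and O7-C5 form, and this is the substituted carbon at oxygen path. On both paths C3-N6 drops to a single bond and C4-C5 drops from a triple to a double bond.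

From the structures alone, one would expect two effects to compete. The forecaster reasoned that the terminal C4 should carry the larger orbital lobes, and that matching O7 to it would favour the path that puts C5 on C3. The forecaster argued that the oxazole ring would stabilise positive character building up at C5, and that O7 should bond to such a centre more easily. The forecaster judged that this stabilisation would tip the balance towards the substituted carbon at oxygen path. It reasoned that a mildly withdrawing oxazole should keep the margin small.

For the energies, the level is ωB97M-V/def2-TZVP//B3LYP-D3(BJ)/def2-SVP in the gas phase, the energies are given in electronic energy and a barrier is counted from the separated molecules, unless something else is named. On the ordering of the two barriers, the blind forecast that the substituted carbon at oxygen path would have the lower barrier does not hold: the barrier in electronic energy above the separated molecules at ωB97M-V/def2-TZVP//B3LYP-D3(BJ)/def2-SVP in the gas phase on the substituted carbon at oxygen path, 11.5 kcal/mol, is higher than that on the substituted carbon at carbon path, 10.4 kcal/mol. The blind forecast of 1.5 kcal/mol for the gap by which the substituted carbon at oxygen path would lie below the other, both barriers taken in electronic energy above the separated molecules at ωB97M-V/def2-TZVP//B3LYP-D3(BJ)/def2-SVP in the gas phase, came out 2.6 kcal/mol too large.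

Now let us walk each path up to its saddle point, where the reacting atoms form a ring of five atoms. Bond orders are Wiberg bond orders in the IAO basis, at B3LYP-D3(BJ)/def2-SVP. Take the path that joins O7 to C4: the optimised structure has 2.24 Å for C3-C5 and 2.06 Å for O7-C4 at the transition state of the substituted carbon at carbon path. There the two forming bonds have made 29% of their change in bond order on average, with a synchronicity of 0.99 at the transition state of the substituted carbon at carbon path. C3-C5 and O7-C4 are about equally far along at the transition state of the substituted carbon at carbon path.

Turn now to the path that joins O7 to C5, where the optimised structure has 2.04 Å for C3-C4 and 2.40 Å for O7-C5 at the transition state of the substituted carbon at oxygen path. Here the two forming bonds have made 30% of their change in bond order on average, with a synchronicity of 0.61 at the transition state of the substituted carbon at oxygen path. At the transition state of the substituted carbon at oxygen path, O7-C5 is less advanced than C3-C4.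

So you can have your answer: the substituted carbon at carbon path is favoured over the substituted carbon at oxygen path, of the paths computed, and the barrier in electronic energy above the separated molecules at ωB97M-V/def2-TZVP//B3LYP-D3(BJ)/def2-SVP in the gas phase of the substituted carbon at carbon path lies 1.1 kcal/mol below that of the substituted carbon at oxygen path.

What sets the two transition states apart? Ask first how far the bonds have come: the mean share of their change in bond order that the two forming bonds have made at the transition state of the substituted carbon at oxygen path, 30%, and that at the transition state of the substituted carbon at carbon path, 29%, are about the same, and the transition state is early in both paths. Then ask how evenly the two bonds form: the synchronicity at the transition state of the substituted carbon at carbon path, 0.99, is larger than that at the transition state of the substituted carbon at oxygen path, 0.61. For the products, the reaction energy in electronic energy between the separate, relaxed molecules of the two sides at ωB97M-V/def2-TZVP//B3LYP-D3(BJ)/def2-SVP in the gas phase on the substituted carbon at carbon path, -57.5 kcal/mol, is lower than that on the substituted carbon at oxygen path, -53.5 kcal/mol.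

One caution belongs beside that answer. Only a minority of the levels tried name this same path. Among the others, the barrier in electronic energy above the separated molecules at B3LYP-D3(BJ)/def2-SVP in the gas phase on the substituted carbon at oxygen path, 4.5 kcal/mol, is lower than that on the substituted carbon at carbon path, 6.5 kcal/mol.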